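`[H]/[O+]=[C-:4]/[N:3](C)[C:5](=C)O`

Two bonds carry this step: C4-C5 forms and C5-N3 breaks. In the reactant `[H]/[O+]=[C-:4]/[N:3](C)[C:5](=C)O`, N3 is bonded to a methyl group, to C4 and to C5. C4 is drawn with a formal negative charge and is doubly bonded to a protonated oxygen that holds the formal positive charge. C5 bears a hydroxyl group and a terminal methylene. In the product `C=[C:5](O)/[C:4](O)=[N:3]/C`, C5 with both of its substituents stands on C4, no formal charges remain, C4 carries a hydroxyl group, and the link between C4 and N3 is drawn as a double bond. The group at C5 thus moves from nitrogen to the neighbouring carbon. At the saddle point the reacting atoms C4, N3 and C5 form a ring of three atoms.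

The saddle point and the minima on both sides were optimised at B3LYP-D3(BJ)/def2-SVP; the other levels are single points on those geometries. Two questions are open. How high is the barrier for this shift at each level? How much does the number move when the level is changed?

A convention comes before the values: energies are given in electronic energy at B3LYP-D3(BJ)/def2-SVP in the gas phase, unless something else is named, and a barrier is counted from the minimum at the reactant end of the path. At the level of the geometries, the calculation gives a barrier of 48.1 kcal/mol in electronic energy above the minimum at the reactant end of the path at B3LYP-D3(BJ)/def2-SVP in the gas phase. For the same functional without its added term, the calculation gives a barrier of 47.9 kcal/mol in electronic energy above the minimum at the reactant end of the path at B3LYP/def2-SVP//B3LYP-D3(BJ)/def2-SVP in the gas phase. For the other functional with its own basis set, it gives a barrier of 47.6 kcal/mol in electronic energy above the minimum at the reactant end of the path at M06-2X/def2-TZVP//B3LYP-D3(BJ)/def2-SVP in the gas phase.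

The reaction energies are taken in the same sequence of levels. The calculation gives a reaction energy of -26.0 kcal/mol in electronic energy between the minima at the two ends of the path at B3LYP-D3(BJ)/def2-SVP in the gas phase. Next comes a reaction energy of -26.4 kcal/mol in electronic energy between the minima at the two ends of the path at B3LYP/def2-SVP//B3LYP-D3(BJ)/def2-SVP in the gas phase. The remaining level yields a reaction energy of -25.4 kcal/mol in electronic energy between the minima at the two ends of the path at M06-2X/def2-TZVP//B3LYP-D3(BJ)/def2-SVP in the gas phase.

The shifts of the barrier against the level of the geometries remain. According to the calculation, going from B3LYP-D3(BJ)/def2-SVP to B3LYP/def2-SVP//B3LYP-D3(BJ)/def2-SVP, in electronic energy in the gas phase, moves the barrier, counted from the minimum at the reactant end of the path, by 0.3 kcal/mol, which counts as about the same. Likewise, going from B3LYP-D3(BJ)/def2-SVP to M06-2X/def2-TZVP//B3LYP-D3(BJ)/def2-SVP, in electronic energy in the gas phase, moves the barrier, counted from the minimum at the reactant end of the path, by 0.6 kcal/mol, which counts as about the same.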